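Methyl member: `CC[c:4]1[n:2][n:3][cH:7][n:11][n:8]1.C[C:9]#[CH:5]>>CC[C@:4]12[N:2]=[N:3][C@H:7]([N:11]=[N:8]1)[C:9](C)=[CH:5]2`. Hydrogen member: `CC[c:4]1[n:2][n:3][cH:7][n:11][n:8]1.[CH:5]#[CH:9]>>CC[C@@:4]12[N:2]=[N:3][C@@H:7]([N:11]=[N:8]1)[CH:9]=[CH:5]2`. The two reactions shown share their class: either one, taken from left to right as drawn, is a Diels-Alder reaction of an azine with an alkyne.

One group is swapped between the two: C9 carries a methyl group in the methyl member and a hydrogen in the hydrogen member, on the left-hand side and on the right-hand side alike. That puts the group directly on an atom whose bonds change. The rest of the drawing reads the same for both members. On the left-hand side stand two molecules: a six-membered ring of C4, N2, N3, C7, N11 and N8 with an ethyl group on C4, and an alkyne whose triply bonded carbons are C5 and C9. On the right-hand side stands one bicyclic molecule: C4 and C7 are its bridgeheads, linked by three bridges of two atoms each, namely N2 and N3, N8 and N11, C5 and C9. Two bonds are new, C4-C5 and C7-C9. None breaks as drawn. C5-C9 is a triple bond on the left-hand side and a double bond on the right-hand side. N2-N3 and N8-N11 each rise to a double bond. C4-N2, C4-N8, N3-C7 and N11-C7 each drop to a single bond.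

Which member has the lower, that is the more negative, reaction energy is said only for differences above 1.0 kcal/mol; right-hand side less left-hand side, taken between the separate, relaxed molecules of the two sides: that is either member's reaction energy; the same structures, those optimised at B3LYP-D3(BJ)/def2-SVP, are used at both levels; neither the kind of energy nor the medium changes: each number is an electronic reaction energy in the gas phase. For the reaction energy at B3LYP/def2-SVP the calculation returns -31.6 kcal/mol for the methyl member and -35.4 kcal/mol for the hydrogen member; the two differ by 3.8 kcal/mol, with the hydrogen member the lower. The methyl member has a reaction energy of -39.4 kcal/mol at B3LYP-D3(BJ)/def2-SVP, the hydrogen member one of -42.0 kcal/mol; the two differ by 2.6 kcal/mol, with the hydrogen member the lower. On paper, the hydrogen member's reaction forwards and the methyl member's backwards add up to an exchange, whose energy is the hydrogen member's reaction energy less the methyl member's. Between B3LYP/def2-SVP and B3LYP-D3(BJ)/def2-SVP the shifts in reaction energy are -7.8 kcal/mol for the methyl member, -6.6 kcal/mol for the hydrogen member; that takes the difference from -3.8 kcal/mol to -2.6 kcal/mol: a change of 1.2 kcal/mol. The count for this class covers 100 pairs built from 84 reactions: this change of level shifts a reaction energy by 8.2 kcal/mol and the difference within a pair by 0.9 kcal/mol, median sizes; in eight pairs out of ten the difference changes by at most 2.0 kcal/mol; for the 85 pairs that can be ranked at B3LYP/def2-SVP, the ranking at B3LYP-D3(BJ)/def2-SVP is the same in 81, reversed in none and too close to call in 4; the pairs counted for the class include this pair. If a pair is a new one of this class, the difference at B3LYP/def2-SVP is kept as the estimate at B3LYP-D3(BJ)/def2-SVP, with 2.0 kcal/mol either way covering eight cases out of ten; the lower member stays the lower in 81 of 85 pairs that can be ranked; one reaction energy alone shifts by 8.2 kcal/mol in the median, at least double the 0.9 kcal/mol of a difference; what is measured is the change of level, not the error of either level. Carried over unchanged, this pair's difference would be off by 1.2 kcal/mol, within the 2.0 kcal/mol allowed; and the hydrogen member keeps the lower reaction energy from B3LYP/def2-SVP to B3LYP-D3(BJ)/def2-SVP.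

How often such an estimate holds was counted on some computed cases of the class; for further cases it may hold less often.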